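The difluoromethyl member: `O=[S@@:2]1[CH2:5][CH:1]=[CH:3][C@H:4](C(F)F)[O:9]1>>O=[S:2]=[O:9].FC(F)/[CH:4]=[CH:3]/[CH:1]=[CH2:5]`

The 3-nitrophenyl member: `O=[N+]([O-])c1cccc([C@H:4]2[CH:3]=[CH:1][CH2:5][S@@:2](=O)[O:9]2)c1>>O=[N+]([O-])c1cccc(/[CH:4]=[CH:3]/[CH:1]=[CH2:5])c1.O=[S:2]=[O:9]`

One class holds both reactions shown: taken from left to right as drawn, either one is a retro-hetero-Diels-Alder loss of sulfur dioxide from a sultine to a diene.

The difluoromethyl member and the 3-nitrophenyl member share one core: a six-membered ring running S2, C5, C1, C3, C4, O9 and back to S2, with S2 also carrying an oxygen outside the ring. In each member C5 is a methylene carbon, C1 and C3 are joined by a double bond, and C4 holds one hydrogen and the varied group. This one ring molecule is all that stands on the left-hand side. On the right-hand side of each reaction stand two separate molecules: sulfur dioxide, made up of S2, O9 and the oxygen from outside the ring, and an open-chain diene running C5, C1, C3, C4. The bond changes are the same for both members. Two bonds are gone: C5-S2 and C4-O9. C5-C1 and C3-C4 are double bonds on the right-hand side, O9-S2 is a double bond there as well, and C1-C3 is a single bond. The one group that is changed stands on C4. In the difluoromethyl member it is a carbon bearing two fluorines and a hydrogen; in the 3-nitrophenyl member it is a benzene ring with a nitro group at the meta position. On the left-hand side this group sits directly on C4, one of the atoms whose bonds change. On the right-hand side it sits on C4 again, at the end of the diene, on the C3-C4 double bond. The nitro group stands further off, on the benzene ring, away from every atom whose bonds change.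

Lower means further towards the negative; at 1.0 kcal/mol or less apart, two reaction energies are too close to call; the structures of reactants and products were optimised once, at B3LYP-D3(BJ)/def2-SVP, and both levels use them; neither the kind of energy nor the medium changes: each number is an electronic reaction energy in the gas phase; for both members the reaction energy is taken between the separate, relaxed molecules of the two sides, right-hand side less left-hand side.

The difluoromethyl member has a reaction energy of 11.2 kcal/mol at M06-2X/def2-TZVP, the 3-nitrophenyl member one of 6.5 kcal/mol; the two differ by 4.7 kcal/mol, with the 3-nitrophenyl member the lower.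

At ωB97M-V/def2-TZVP the reaction energy of the difluoromethyl member is 8.6 kcal/mol and that of the 3-nitrophenyl member 5.5 kcal/mol: a difference of 3.1 kcal/mol, and the 3-nitrophenyl member lies lower.

The 3-nitrophenyl member's reaction energy less the difluoromethyl member's equals the energy of an exchange on paper, in which the 3-nitrophenyl member's reaction runs forwards and the difluoromethyl member's backwards.

Between M06-2X/def2-TZVP and ωB97M-V/def2-TZVP the shifts in reaction energy are -2.6 kcal/mol for the difluoromethyl member, -1.0 kcal/mol for the 3-nitrophenyl member: the difference goes from -4.7 kcal/mol to -3.1 kcal/mol, a change of 1.6 kcal/mol.

For 306 counted pairs from 266 reactions of the class, signs aside, the median is 1.9 kcal/mol for a reaction energy's shift and 0.2 kcal/mol for a difference's change, and 0.7 kcal/mol bounds the change in eight pairs out of ten; 133 pairs can be ranked at M06-2X/def2-TZVP, and at ωB97M-V/def2-TZVP the ranking is unchanged in 118, reversed in none and lost, as too close, in 15; this pair is one of the pairs counted for the class.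

If a further pair from the class is to be judged, estimate the difference at ωB97M-V/def2-TZVP by the one at M06-2X/def2-TZVP; eight times out of ten the two lie within 0.7 kcal/mol; the lower member stays the lower in 118 of 133 pairs that can be ranked; one reaction energy alone shifts by 1.9 kcal/mol in the median, at least double the 0.2 kcal/mol of a difference; the accuracy of either level is not what these counts test.

This pair: a change of 1.6 kcal/mol in the difference, outside the 0.7 kcal/mol that covers eight pairs in ten; at M06-2X/def2-TZVP as at ωB97M-V/def2-TZVP, the lower reaction energy belongs to the 3-nitrophenyl member.

How often such an estimate holds was counted on some computed cases of the class; for further cases it may hold less often.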